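I begin at the reactant end of the path, with each bond of the two molecules as drawn. The step I have to follow is `COC(=O)[C:4](C)=[N+:7]=[N-:3].FC[C:6]#[CH:1]>>COC(=O)[C@@:4]1(C)[N:7]=[N:3][CH:1]=[C:6]1CF`. I take the left side one molecule at a time. In `COC(=O)[C:4](C)=[N+:7]=[N-:3]`, C4 carries the ester group and a methyl group. C4 is bonded to N7, and N7 is bonded to N3. N7 holds the formal positive charge. N3 holds the formal negative charge and is the terminal atom of that chain. In `FC[C:6]#[CH:1]`, C6 and C1 are the two alkyne carbons. C6 carries the fluoromethyl group. C1 carries one hydrogen. The step drawn here, read from left to right, is a 1,3-dipolar cycloaddition of a diazo compound to an alkyne.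

Now the right side. In `COC(=O)[C@@:4]1(C)[N:7]=[N:3][CH:1]=[C:6]1CF` I trace one ring: C4 to N7, N7 to N3, N3 to C1, C1 to C6, and C6 back to C4. That is a ring of five atoms. C4 keeps the ester group and the methyl group. C6 keeps the fluoromethyl group. Comparing the two sides, I count two new bonds. C4-C6 forms. N3-C1 forms. C4-N7 drops to a single bond. C6-C1 is drawn triple on the left and double on the right.

Before I put numbers on this, I fix my terms. What follows is electronic energy at B3LYP-D3(BJ)/def2-SVP in the gas phase, with each barrier counted from the complex of the two partners, wherever nothing else is named. Charges are IAO charges and bond orders are Wiberg bond orders in the IAO basis.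

I follow the path from the reactant end. I look at C4 with C6, and at N3 with C1. At 25% of the stretch of the path in which the bonds change, the electronic energy at B3LYP-D3(BJ)/def2-SVP in the gas phase is 17.5 kcal/mol above the complex of the two partners, with C4-C6 at 2.43 Å (bond order 0.16), N3-C1 at 2.29 Å (0.19). Where does the transition state lie? The transition state lies at 36% of the stretch of the path in which the bonds change. How high does it stand? I write down a barrier that comes to 19.1 kcal/mol above the complex of the two partners, in electronic energy at B3LYP-D3(BJ)/def2-SVP in the gas phase. Beside it I put a barrier that comes to 21.5 kcal/mol above the complex of the two partners, in electronic energy at ωB97M-V/def2-TZVP//B3LYP-D3(BJ)/def2-SVP in the gas phase. How far have C4-C6 and N3-C1 come in bond order at that point? At the transition state the two forming bonds stand, on average, at 29% of their change in bond order; under 40% counts as early and over 60% as late, so it is early; the per cent of the stretch measures something else, the place on the way. Do C4-C6 and N3-C1 change together or one after the other? Along the path C4-C6 and N3-C1 change together. Where does each reach the midpoint of its change? C4-C6 reaches half of its change at 53% of the stretch of the path in which the bonds change, and N3-C1 reaches half of its change at 53% of that stretch. The path runs in one stage.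

I go on along the path and look again at C4-C6 and N3-C1. At 76% of the stretch of the path in which the bonds change, the electronic energy at B3LYP-D3(BJ)/def2-SVP in the gas phase is 5.8 kcal/mol below the complex of the two partners, with C4-C6 at 1.86 Å (bond order 0.77), N3-C1 at 1.75 Å (0.83). At 76% of that stretch the path is not yet at its end: the energy there lies 35.0 kcal/mol above the minimum at the product end of the path. I note a -40.8 kcal/mol reaction energy between the minima at the two ends of the path, in electronic energy at B3LYP-D3(BJ)/def2-SVP in the gas phase.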